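In the step `COC[C@@H:3]1[CH:4]=[CH:2][CH2:6][S:1]1(=O)=O>>COC/[CH:3]=[CH:4]/[CH:2]=[CH2:6].O=[S:1]=O`, a methoxymethyl group and one hydrogen sit on C3, which is bonded to S1 and to C4; C6, the other carbon on S1, carries two hydrogens. As drawn, from left to right, this step is a cheletropic loss of sulfur dioxide from a 3-sulfolene to a diene. The reactant is a five-membered ring of four carbons and one sulfur. S1 bears two doubly bonded oxygens and stands between C3 and C6, while C4 and C2 are the two doubly bonded ring carbons, each with one hydrogen. C3 is a stereocentre as drawn in the reactant. The product side holds two separate molecules. One is sulfur dioxide, S1 with its two oxygens and with no bond to carbon. The other is the diene, an open chain whose four carbons run C3, C4, C2, C6, with the methoxymethyl group at the C3 end and C6 as a methylene end. C3-S1 breaks and C6-S1 breaks, and no two atoms that stand apart in the reactant become bonded. C3-C4 rises to a double bond, C2-C6 rises to a double bond, and C4-C2 drops to a single bond. As drawn, the C3-C4 double bond is trans, with the methoxymethyl group and C2 on opposite sides. The geometries come from B3LYP-D3(BJ)/def2-SVP and stay the same at both levels; each reaction energy is taken between the separate, relaxed molecules of the two sides; the comparison is of electronic energies in the gas phase. For this step the calculation gives a reaction energy of 8.8 kcal/mol at B3LYP-D3(BJ)/def2-SVP and of 11.6 kcal/mol at B3LYP-D3(BJ)/def2-TZVP; that is a shift of +2.8 kcal/mol. In this class, with 493 steps counted, the median shift is +4.1 kcal/mol, with eight of ten between +2.3 kcal/mol and +5.6 kcal/mol; this step is among those counted and lies inside that span. For a further step of this class, the estimate of the reaction energy at B3LYP-D3(BJ)/def2-TZVP is the value at B3LYP-D3(BJ)/def2-SVP plus 4.1 kcal/mol; 1.8 kcal/mol is the margin, that span's farthest reach from its median; it is the shift's spread that the margin measures: how near either level comes to the true value is another matter. This step by the rule: 8.8 kcal/mol plus 4.1 kcal/mol comes to 12.9 kcal/mol, where B3LYP-D3(BJ)/def2-TZVP gives 11.6 kcal/mol; the difference, 1.3 kcal/mol, is inside the margin.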